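How high is the barrier for the motion in each of these molecules? Take `[O:3]=[C:4]([NH:7][c:1]1n(cc[n:8]1)C)/[CH:2]=[CH:6]/c1ccc(C(C)C)cc1`, molecule A, and `c12c(cccc1)c(cn2C)[C:13](=[O:16])[C:14](=[O:11])[NH:12][c:10]1ncnc(OC)[cH:15]1`, molecule B. Each drawing has a carbonyl carbon bonded to a nitrogen that holds a hydrogen and an aromatic ring carbon. Each shows a rotation about the bond from carbon to nitrogen of an N-aryl amide. The partners at that bond are unlike: C4 carries the alkene carbon C2, while C14 carries the ketone carbon C13 with its O16, and C1 sits in a methylated imidazole ring, while C10 sits in a pyrimidine ring with a methoxy group. The molecules differ in more than the groups beside the axis. Farther out, molecule A ends in a phenyl ring with an isopropyl group, and C13 of molecule B holds a methylated indole. Behind both geometries and energies stands OrbMol v2, a neural network potential. Each answer rests on a start, a saddle point and a finish, all with the same bonds. Gas-phase electronic energy is meant, measured from the starting form. The first answer is a climb of 14.5 kcal/mol to the saddle point for molecule A. Each barrier comes from one starting conformer only. The end of molecule A lies 1.3 kcal/mol above the start, leaving 13.2 kcal/mol for the reverse step of molecule A.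

Now follow the labels in the first drawing, where the alkene C2-C6 leads from C4 to the phenyl ring, and where C1 has N8 and a methylated nitrogen as its ring neighbours. At the outset C1 of molecule A stands on the side of O3, and at the finish H7 does. At the top the dihedral angle O3-C4-N7-H7 of molecule A comes to 70°; it is about -155° at the outset and about 15° at the finish. At the top both groups on N7 of molecule A lean toward O3, one on each face of the carbonyl plane. C4-N7 of molecule A goes from 1.38 Å at the outset to 1.46 Å at the top and to 1.38 Å at the finish. The angle sum at N7 of molecule A goes from 353° at the outset to about 335° at the top and to 359° at the finish. The group joined through N7-C1 of molecule A turns as well. The departure from flat about N7-C1 of molecule A reads about 85° at the top, against about 55° at the outset and about 65° at the finish. OrbMol v2 imitates ωB97M-V with def2-TZVPD.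

The second drawing puts H12 on N12 and O16 on C13, with C14 between those atoms, and C10 has a ring nitrogen and C15 as its ring neighbours. The second answer is a climb of 19.8 kcal/mol to the saddle point for molecule B. The second minimum of molecule B sits 8.7 kcal/mol above the first, leaving 11.1 kcal/mol for the reverse step of molecule B. At the outset C10 of molecule B stands on the side of O11, and at the finish H12 does. The dihedral angle O11-C14-N12-H12 of molecule B moves from about 180° through 114° at the top to about 10°. At the top C10 and H12 of molecule B straddle the carbonyl plane and lean away from O11. At the outset C14-N12 of molecule B is 1.36 Å, at the top 1.43 Å, at the finish 1.37 Å. The angle sum at N12 of molecule B reads about 340° at the top, against 360° at the outset and 360° at the finish. The contact H12···O16 of molecule B goes from 2.1 Å at the outset to 2.7 Å at the top and to 3.8 Å at the finish. A turn about C14-C13 of molecule B comes with the motion. The twist about C10-N12 (zero when flat) of molecule B reads about 30° at the top, against about 0° at the outset and about 20° at the finish. One saddle point was located in each molecule, and more may exist. Now set the saddle points side by side. From molecule A to molecule B the barrier goes up by 5.3 kcal/mol.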